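What has to be known before anything can be said about this step? The drawing itself comes before everything else: `C[C:9]1=[C:5](c2ncco2)[CH2:1][O:4][S@:8](=O)[CH2:6]1>>C[C:9]([C:5](c1ncco1)=[CH2:1])=[CH2:6].O=[S:8]=[O:4]`. As drawn, from left to right, this step is a retro-hetero-Diels-Alder loss of sulfur dioxide from a sultine to a diene.

On seeing the structures the forecaster pictured the two breaking bonds on opposite sides of the ring double bond. What exactly does the drawing hold? The ring has six atoms, C1, O4, S8, C6, C9 and C5 in turn. C5 carries the oxazole ring, C9 carries the methyl group, and S8 bears a second oxygen outside the ring. Two bonds break, C6-S8 and C1-O4. C5-C1 and C6-C9 each rise to a double bond, C9-C5 drops to a single bond, and O4-S8 gains double-bond character. Sulfur dioxide leaves, and the diene stays behind.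

What could be said from this alone? The forecaster assumed that the pi system would shift as those two bonds lengthened. How high should the climb be? The forecaster reasoned that a very stable leaving fragment would make the loss easier. It expected the oxazolyl group and the methyl group to stabilise the emerging diene. And how should the two bonds look at the top? The forecaster thought of the carbon-oxygen bond as the stronger one, so it expected that bond to be less advanced in absolute stretch. The forecaster reasoned that the carbon-sulfur bond would be longer and weaker and would stretch further. The forecaster concluded that the transition state would lie midway, with both bonds clearly stretched.

Now to the calculation, and to the plainest question: is there a saddle point to speak of? The optimised structure has one, with a single imaginary frequency of 364i cm-1. The path has a single stage.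

What do the two lengths look like there? Take the carbon-sulfur bond. The path opens with C6-S8 measuring 1.90 Å at the reactant end of the path, and the saddle point has C6-S8 measuring 2.38 Å at the transition state. The forecast of 2.45 Å for C6-S8 was 0.07 Å too long, which counts as a hit.

On the other side of the ring stand C1-O4 measuring 1.44 Å at the reactant end of the path and then C1-O4 measuring 1.96 Å at the transition state. The forecast of 2.05 Å for C1-O4 was 0.09 Å too long, which counts as a hit.

Which motion carries the molecule across the top? C6-S8 makes up 21% of the stretching of the two breaking bonds in the imaginary mode, while C1-O4 makes up 79% of the stretching of the two breaking bonds in the imaginary mode.

The next thing to ask is how far each bond has come, and for that, bond orders are Wiberg bond orders in the IAO basis and charges are IAO charges, at B3LYP-D3(BJ)/def2-SVP. The bond order of C6-S8 at the transition state, 0.36, and that of C1-O4, 0.40, are about the same. C6-S8 has covered 59% of the way to its product bond order at the transition state, and C1-O4 has covered 57% of the way to its product bond order. Around the carbon part of the ring stand a bond order of 1.45 for C6-C9, a bond order of 1.38 for C5-C1 and a bond order of 1.29 for C9-C5. The departing fragment has a bond order of 1.13 for O4-S8. C6-S8 and C1-O4 are about equally far along at the transition state, with a synchronicity of 0.98 at the transition state. On average the two breaking bonds stand at 58% of their change in bond order at the transition state. And the position of the transition state on the path? The blind forecast that the transition state would be central holds: the transition state is central.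

What happens to the charges at the two ends of the bond that stays? The path opens with -0.56 e on O4 at the reactant end of the path and 1.24 e on S8. The saddle point has -0.67 e on O4 at the transition state and 1.24 e on S8.

What remains is the height of the climb, and the terms come before any figure: unless something else is named, barriers are counted from the reactant at its lowest located minimum and given in free energy (harmonic, 1 M), in the gas phase, at ωB97M-V/def2-TZVP//B3LYP-D3(BJ)/def2-SVP. Across the whole step the calculation gives a -3.8 kcal/mol reaction energy between the separate, relaxed molecules of the two sides, in free energy (harmonic, 1 M) at ωB97M-V/def2-TZVP//B3LYP-D3(BJ)/def2-SVP in the gas phase. The climb itself comes out as a 24.3 kcal/mol barrier above the reactant at its lowest located minimum, in free energy (harmonic, 1 M) at ωB97M-V/def2-TZVP//B3LYP-D3(BJ)/def2-SVP in the gas phase. The blind forecast of 26.0 kcal/mol for the barrier in free energy (harmonic, 1 M) above the reactant at its lowest located minimum at ωB97M-V/def2-TZVP//B3LYP-D3(BJ)/def2-SVP in the gas phase was 1.7 kcal/mol too high, which counts as a hit.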